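The 1,3-dioxolan-2-yl member: `C[C:2](=[CH2:1])[CH-:4][N+:8]#[C:3]C1OCCO1>>C[C:2]1=[CH:4][N:8]=[C:3](C2OCCO2)[CH2:1]1`. The 4-(methoxycarbonyl)phenyl member: `COC(=O)c1ccc([C:3]#[N+:8][CH-:4][C:2](C)=[CH2:1])cc1>>COC(=O)c1ccc([C:3]2=[N:8][CH:4]=[C:2](C)[CH2:1]2)cc1`. As drawn, from left to right, either reaction is a 1,5-electrocyclisation of a C-vinyl nitrile ylide.

Both reactions share one reacting chain of five atoms: C1, C2, C4, N8 and C3. In each reactant, N8 carries the formal positive charge, C4 carries the formal negative charge, and N8 is triply bonded to C3; these atoms make up the nitrile ylide. C4 bears one hydrogen and is joined to C2. C2 carries a methyl group and a double bond to the terminal methylene carbon C1; this is the vinyl part. The two ends of the chain are C3 and C1. In both members the new bond C3-C1 forms and closes the ring. No bond breaks. C2-C1 drops to a single bond, C4-C2 rises to a double bond, and C3-N8 drops to a double bond.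

The one group that differs stands on C3, an atom of the new bond. In the 1,3-dioxolan-2-yl member it is a saturated ring with two oxygen atoms, attached to C3 through the ring carbon between those oxygens. In the 4-(methoxycarbonyl)phenyl member it is a benzene ring attached to C3 through one ring carbon, with the methyl ester group on the ring carbon opposite. Each product is a neutral molecule with a five-membered ring. C1 stands in that ring as a methylene carbon, and N8 joins C4 to C3.

A barrier means, for both members, the height above the reactant at its lowest located minimum; a gap is called only where it is larger than 1.0 kcal/mol; the geometries come from the gas phase for both media; the kind of energy and the level stay the same throughout: electronic energy, at B3LYP-D3(BJ)/def2-SVP. The 1,3-dioxolan-2-yl member comes to a barrier of 15.2 kcal/mol in the gas phase, the 4-(methoxycarbonyl)phenyl member to one of 12.6 kcal/mol; the gap is 2.6 kcal/mol, and the lower barrier is the 4-(methoxycarbonyl)phenyl member's. In a conductor-like polarizable continuum model of toluene the barrier is 15.3 kcal/mol for the 1,3-dioxolan-2-yl member and 12.7 kcal/mol for the 4-(methoxycarbonyl)phenyl member: the 4-(methoxycarbonyl)phenyl member has the lower barrier, by 2.6 kcal/mol. Between the gas phase and the conductor-like model of toluene the two barriers move by +0.1 kcal/mol (the 1,3-dioxolan-2-yl member) and +0.1 kcal/mol (the 4-(methoxycarbonyl)phenyl member); the gap, the 4-(methoxycarbonyl)phenyl member's barrier less the 1,3-dioxolan-2-yl member's, stays at -2.6 kcal/mol: unchanged to the tenth. For the 117 pairs counted in this class, which 104 reactions make up, barriers move by 0.2 kcal/mol in the median, gaps by 0.1 kcal/mol, each taken without its sign; in eight of ten pairs the gap moves by 0.3 kcal/mol at most; among the 58 pairs with a called gap in the gas phase the order is the same in the conductor-like model of toluene for 54, the other way round for none and too close to call for 4; the count takes in this pair too. Turning to a further pair of the class, the gap in the gas phase carries over to the conductor-like model of toluene as it is, within 0.3 kcal/mol in eight cases of ten; against a gap's 0.1 kcal/mol, a barrier's own median move is 0.2 kcal/mol: twice as much or more; the 0.3 kcal/mol comes from the spread of the gaps' moves and says nothing of the error of the continuum model. This pair's own move of the gap, 0.0 kcal/mol, lies within the 0.3 kcal/mol that covers eight cases of ten; the order of the two holds, with the 4-(methoxycarbonyl)phenyl member the lower in the gas phase as in the conductor-like model of toluene.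

How often such an estimate holds was counted on some computed cases of the class; for further cases it may hold less often.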